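Two bonds have to be made in `COC(=O)C[N+:3](=[CH2:6])[O-:5].C1C[CH:4]=[CH:8]O1>>COC(=O)C[N:3]1[CH2:6][C@@H:8]2OCC[C@@H:4]2[O:5]1`: C6-C8 and O5-C4. Neither is present in the partners as drawn. No bond is drawn as breaking outright. Two drawn double bonds are affected instead: C6-N3 drops to a single bond, and C8-C4 drops to a single bond.

As drawn, from left to right, this step is a 1,3-dipolar cycloaddition of a nitrone to an alkene.

The dipole is `[CH2:6]=[N+:3]([O-:5])CC(=O)OC`. Its middle atom N3 carries a formal positive charge and has three neighbours: O5, which carries the formal negative charge; the methylene carbon C6, joined through the double bond; and a methylene group that leads on to the methyl ester group. The alkene is `[CH:4]1=[CH:8]OCC1`, a ring of five atoms in which C8 and C4 are the two doubly bonded carbons. C8 is bonded to the ring oxygen. C4 is bonded to a ring methylene group, and a second methylene group leads back to that oxygen.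

The drawing pairs the ends of the dipole with the ends of the alkene: C6 goes to C8, and O5 goes to C4. In the drawn product `COC(=O)C[N:3]1[CH2:6][C@@H:8]2OCC[C@@H:4]2[O:5]1`, the atoms N3, C6, C8, C4 and O5 make up a new ring of five atoms. This ring shares C8-C4 with the ring of the alkene, and N3 keeps the side chain with the ester group. At the transition state the reacting atoms form a ring of five atoms, in the exo arrangement.

The path has a single stage. Unless the sentence names something else, read every energy as electronic energy at B3LYP-D3(BJ)/def2-SVP in the gas phase and every barrier as measured from the complex of the two partners. By bond order is meant the Wiberg bond order in the IAO basis, by charge the IAO charge.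

The atoms to watch are C6 with C8, and O5 with C4. The point at 4% of the stretch of the path in which the bonds change has an electronic energy at B3LYP-D3(BJ)/def2-SVP in the gas phase of 6.3 kcal/mol above the complex of the two partners, with 2.66 Å for C6-C8 (bond order 0.06), 2.55 Å for O5-C4 (0.05).

Where does the transition state lie? The transition state lies at 45% of the stretch of the path in which the bonds change.

How far have the two forming bonds come at that point? Early or late is judged here by the bond orders: on average the two forming bonds have come 37% of their way at the transition state (early under 40%, late over 60%), which makes it early; the place on the way, in per cent of the stretch, is a second measure.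

How high is the barrier? The calculation gives a 15.3 kcal/mol barrier above the complex of the two partners, in electronic energy at B3LYP-D3(BJ)/def2-SVP in the gas phase, set beside an 18.2 kcal/mol barrier above the complex of the two partners, in electronic energy at ωB97M-V/def2-TZVP//B3LYP-D3(BJ)/def2-SVP in the gas phase.

C6-C8 and O5-C4 are the bonds to read once more. The point at 49% of the stretch of the path in which the bonds change has an electronic energy at B3LYP-D3(BJ)/def2-SVP in the gas phase of 15.1 kcal/mol above the complex of the two partners, with 2.13 Å for C6-C8 (bond order 0.44), 2.12 Å for O5-C4 (0.37). The path goes on beyond the point at 49% of that stretch: the energy there is still 42.1 kcal/mol above the minimum at the product end of the path. The calculation finds a -27.0 kcal/mol reaction energy between the minima at the two ends of the path, in electronic energy at B3LYP-D3(BJ)/def2-SVP in the gas phase.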